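Two bonds have to be made in `C[C:7](C)=[S+:1][O-:8].CC/[CH:5]=[CH:9]/C=O>>CC[C@@H:5]1[O:8][S:1][C:7](C)(C)[C@H:9]1C=O`: C7-C9 and O8-C5. Two drawn double bonds give way to single ones: C7-S1 drops to a single bond, and C9-C5 drops to a single bond. The step drawn here, read from left to right, is a 1,3-dipolar cycloaddition of a sulfine (a thiocarbonyl oxide) to an alkene.

Read the partners atom by atom. In the sulfine, C7 carries two methyl groups and stands in a double bond to S1. S1 bears the formal positive charge, and O8, joined to S1, bears the formal negative charge. In the alkene, the double bond runs between C5 and C9. C5 carries an ethyl group and C9 carries an aldehyde group.

On the right of the arrow stands a ring of five atoms. Going round it, C5 is bonded to O8, O8 to S1, S1 to C7, C7 to C9, and C9 back to C5. The ethyl group is still on C5, the aldehyde group is still on C9, and both methyl groups are still on C7. As drawn, this ring carries no formal charges. Both ends of the sulfine have found a partner in the alkene: C7 is bonded to C9, and O8 is bonded to C5.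

Three things are open. Does the path run in one stage or in several? Where does the transition state lie on the stretch in which the bonds change, and how high is it? And do C7-C9 and O8-C5 change together or one after the other?

Along the whole route, the path runs in one stage.

Following that route takes a convention: unless something else is named, an energy here is an electronic energy at B3LYP-D3(BJ)/def2-SVP in the gas phase, and a barrier is counted from the complex of the two partners. This step's numbers are for its exo transition state. For the bonds, bond orders are Wiberg bond orders in the IAO basis. The place to look is the pair of distances that separate C7 from C9 and O8 from C5. 2% into the stretch of the path in which the bonds change, the electronic energy at B3LYP-D3(BJ)/def2-SVP in the gas phase stands at 8.1 kcal/mol above the complex of the two partners; C7-C9 is 2.86 Å long (bond order 0.03), O8-C5 is 2.51 Å long (0.08).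

Next comes the top of the climb, and with it the question of its place and its height. The transition state lies at 48% of the stretch of the path in which the bonds change, and judged by how far the bond changes have come, the transition state is early. The calculation puts the height at an 18.7 kcal/mol barrier in electronic energy above the complex of the two partners at B3LYP-D3(BJ)/def2-SVP in the gas phase, with a 26.3 kcal/mol barrier in electronic energy above the complex of the two partners at ωB97M-V/def2-TZVP//B3LYP-D3(BJ)/def2-SVP in the gas phase beside it.

What remains open is the timing of the two new bonds. Take each of them in turn. C7-C9 reaches half of its change at 62% of the stretch of the path in which the bonds change. O8-C5 reaches half of its change at 52% of that stretch.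

Past the top, the same two distances are the ones to read again, along with their bond orders and the energy. 74% into the stretch of the path in which the bonds change, the electronic energy at B3LYP-D3(BJ)/def2-SVP in the gas phase stands at 7.9 kcal/mol above the complex of the two partners; C7-C9 is 2.11 Å long (bond order 0.62), O8-C5 is 1.65 Å long (0.78). The point at 74% of that stretch is not the path's end: its energy stands 30.7 kcal/mol above the minimum at the product end of the path. The calculation gives a -22.8 kcal/mol reaction energy in electronic energy between the minima at the two ends of the path at B3LYP-D3(BJ)/def2-SVP in the gas phase.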